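`C[C:6](C)=[C:7]=O.C[C:9]#[C:1]C`

Two methyl groups sit on C6 of the ketene `C[C:6](C)=[C:7]=O`, and one methyl group sits on each of C9 and C1 of the alkyne `C[C:9]#[C:1]C`. On the right of the arrow stands a single molecule, the cyclobutenone `C[C:6]1(C)[C:7](=O)[C:9](C)=[C:1]1C`. The step drawn here, read from left to right, is a [2+2] cycloaddition of a ketene with an alkyne to a cyclobutenone. Two bonds form, C6-C1 and C7-C9. C6-C7 drops to a single bond, and C9-C1 drops to a double bond, the one carbon-carbon double bond of the product. No hydrogen stands on any of the four reacting atoms, and C7 carries no methyl group. The two ends of the alkyne bear the same group, so the drawn product is one and the same whichever alkyne carbon bonds to C6. The product's ring has four members, all carbon. In the product C6 has four single bonds and C7 is the ring's carbonyl carbon. In this class two molecules become one; a single level serves throughout, B3LYP-D3(BJ)/def2-SVP in the gas phase, for geometries and harmonic frequencies too; both reaction energies are differences between the separate, relaxed molecules of the two sides, product side less reactant side. This step's reaction energy is -46.0 kcal/mol in electronic energy and -42.3 kcal/mol with zero-point energy: a correction of +3.7 kcal/mol. The correction is a change in zero-point energy, the energy that every vibration keeps even at absolute zero: one molecule made from two has more vibrations than the two had together. Across all classes, over 22,029 computed steps in which two molecules become one (none larger than 28 non-hydrogen atoms), the correction has a median of +4.5 kcal/mol, and four in five lie between +3.4 kcal/mol and +5.6 kcal/mol; where no class is known, add 4.5 kcal/mol to the electronic reaction energy and keep a margin of 1.1 kcal/mol. That margin comes from the classes counted, most of them cycloadditions, and holds less often outside them. Narrowed to this class (76 counted steps) the median correction is +4.0 kcal/mol and four in five fall between +3.5 kcal/mol and +5.2 kcal/mol; this step lies inside that range. The reaction energy with zero-point energy of a further step of this class is estimated by its electronic reaction energy plus 4.0 kcal/mol, the margin being 1.2 kcal/mol, that range's farthest reach from its median; the margins told here describe the correction's spread, not the reaction energy's accuracy. Here the rule by the count of molecules yields -41.5 kcal/mol and the calculation -42.3 kcal/mol: a gap of 0.8 kcal/mol, inside that rule's margin of 1.1 kcal/mol. By the class's median, -46.0 kcal/mol plus 4.0 kcal/mol, the estimate for this step is -42.0 kcal/mol: a gap of 0.3 kcal/mol to the computed -42.3 kcal/mol, inside the class's margin of 1.2 kcal/mol; on this step the class's rule is the closer of the two.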